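In `CCC[C:2]1=[CH:7][C@@H:4](C)[O:8][C:3](=O)[CH2:1]1>>CCC[C:2](/[CH:7]=[CH:4]\C)=[CH2:1].O=[C:3]=[O:8]` the bonds that have to break are C1-C3 and C4-O8. The step drawn here, read from left to right, is a retro-hetero-Diels-Alder loss of carbon dioxide from a 3,6-dihydro-2-pyranone to a diene. The reactant `CCC[C:2]1=[CH:7][C@@H:4](C)[O:8][C:3](=O)[CH2:1]1` is a six-membered ring of C1, C2, C7, C4, O8 and C3. C3 is a carbonyl carbon: it holds a doubly bonded exocyclic oxygen and is joined to O8 and to C1. C1 is a methylene carbon between C3 and C2. C2 carries a propyl group and is doubly bonded to C7, which holds one hydrogen. C4 carries a methyl group and one hydrogen, is joined to C7 and O8, and is the stereocentre of the reactant. Breaking C1-C3 and C4-O8 gives two molecules. C3 and O8 leave with the exocyclic oxygen as carbon dioxide, `O=[C:3]=[O:8]`, in which O8-C3 rises to a double bond. C1, C2, C7 and C4 make up the chain of the diene `[CH2:1]=[C:2](/[CH:7]=[CH:4]\C)CCC`. There C1-C2 rises to a double bond with C1 as a methylene end, C7-C4 rises to a double bond, and C2-C7 drops to a single bond. The C7-C4 double bond is drawn Z, with C2 and the methyl group on one side. The barriers told here are electronic energies, all at B3LYP-D3(BJ)/def2-SVP; a solvent model enters by single points alone, on the geometries optimised in the gas phase; the zero of every barrier is the reactant at its lowest located minimum. In the gas phase this step's barrier is 40.9 kcal/mol; in a conductor-like polarizable continuum model of acetonitrile it is 37.6 kcal/mol, and the shift is -3.3 kcal/mol. Among the steps counted for the class, 493 in all, this change of medium moves the barrier by -2.4 kcal/mol in the median; -4.2 kcal/mol to -0.8 kcal/mol covers eight of ten steps; this step belongs to those counted and lies within that span. If a further step of this class is in question, its barrier in the gas phase less 2.4 kcal/mol stands for the one in the conductor-like model of acetonitrile; the margin that goes with the estimate is 1.8 kcal/mol, the farthest that the span runs from its median; such a margin leaves the continuum model's own error aside; more than half of the median shift is margin here (1.8 kcal/mol of 2.4 kcal/mol): the direction carries to a further step, the size much less so. With this step's own numbers the rule reads 40.9 kcal/mol less 2.4 kcal/mol, or 38.5 kcal/mol; the calculation in the conductor-like model of acetonitrile gives 37.6 kcal/mol, a distance of 0.9 kcal/mol, inside the margin; without the 2.4 kcal/mol of the rule the gap is 3.3 kcal/mol.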